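`C(N)([C@@H]1N2[C@@H](C[C@@:8]3([N:2]([CH2:1]CC3)[C:5]([C@H:3]3CCC[NH:6]3)=[O:4])C2=[O:7])SC1)=O`

The part that moves is C5-N2, the link between an acyl carbon and a ring nitrogen in this molecule: `C(N)([C@@H]1N2[C@@H](C[C@@:8]3([N:2]([CH2:1]CC3)[C:5]([C@H:3]3CCC[NH:6]3)=[O:4])C2=[O:7])SC1)=O`. C5 carries O4 and C3, and C3 sits in a pyrrolidine ring whose nitrogen bears H6. N2 holds the ring methylene C1 and the spiro carbon C8, and C8 also belongs to the lactam ring with its carbonyl oxygen O7. The motion is a rotation around the bond from carbon to nitrogen in a tertiary amide. C8 and C1 trade places: C8 is on the side of O4 at the start, C1 at the end.

Given the kind of step, the drawing and a short note on the start, and no number, the forecaster took the start as the comfortable form, with O4 beside C8, the bulkier C3 beside the small C1, and O4 able to accept a hydrogen bond from the primary amide in the folded, turn-like shape. The end looked costlier to the forecaster: C3 pressed against the quaternary C8 and the turn hydrogen bond was lost, though moving O4 away from O7 eased dipole repulsion and H6 might reach O7. The end was therefore placed somewhat above the start. The barrier, the forecaster reasoned, came from losing the donation of the nitrogen lone pair into the carbonyl, at the usual level for a tertiary amide in the gas phase. Crowding at C8 already strained the ground state, the saddle relieved the clash between C3 and the ring, and H6 might stabilise the pyramidal nitrogen, all of which pulled the figure down a little, while breaking the hydrogen bond of the start pushed it back up. At the saddle the forecaster saw conjugation gone and N2 pyramidal, and therefore a clearly longer axis.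

The origin of the coordinates and energies is the neural network potential OrbMol v2. Start with the geometry. C5-N2 runs from 1.36 Å at the start to 1.44 Å at the saddle and to 1.38 Å at the end. The guess for the axis at the saddle point, 1.45 Å, proved 0.01 Å too long. At the start the total of the bond angles around N2 is 359°, at the transition state about 340°, at the end 359°, and C5-O4 comes to 1.21 Å at the transition state, against 1.22 Å at the start and 1.22 Å at the end. The torsion angle O4-C5-N2-C1 passes from about 180° through 58° at the transition state to about 5°, while the torsion angle O4-C5-N2-C8 is about -10° at the start, -68° in the transition state and about -165° at the end. At the transition state both groups on N2 lean toward O4, one on each face of the carbonyl plane. C5-C3 turns as well on the way, and at the start C5-C3 is 1.52 Å, at the transition state 1.51 Å, at the end 1.53 Å. Now follow H6, the amine hydrogen on the pyrrolidine ring. The contact H6···N2 is 2.3 Å in the transition structure, against 2.7 Å at the start and 2.9 Å at the end. The distance H6···O7 moves from 2.9 Å at the start to 3.0 Å at the saddle and to 2.1 Å at the end. OrbMol v2 was built to copy ωB97M-V in def2-TZVPD.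

On to the energies. The zero is the first minimum, with gas-phase electronic energy, unless said otherwise. Reading the profile gives a barrier of 18.5 kcal/mol in electronic energy. The barrier belongs to a single starting conformer. For the barrier in electronic energy the forecast came to 17.0 kcal/mol, 1.5 kcal/mol too low. Thermal corrections give a free energy barrier of 18.5 kcal/mol at 298 K and one atmosphere (Grimme's treatment of low modes). Counted from the start, the final form is 11.2 kcal/mol higher in electronic energy, leaving a barrier of 7.3 kcal/mol in electronic energy for the way back. The free energy of the step at 298 K comes to 12.0 kcal/mol. The guess of 3.0 kcal/mol for end minus start in electronic energy came out 8.2 kcal/mol too low. Only one of the two ways over the top was computed.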